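In `C/[N:6]=[C:5](\c1ccoc1)[O:9][C:2](C)=O>>C[N:6]([C:5](c1ccoc1)=[O:9])[C:2](C)=O` the bond to be made is N6-C2 and the bond to be broken is O9-C2.

As drawn, from left to right, this step is a Mumm rearrangement.

What is the reactant? Its central carbon, C5, carries three groups: a furan ring, N6 by a double bond, and O9 by a single bond. The furan ring is bound to C5 through a ring carbon that is separated from the ring oxygen by one further ring carbon. N6 bears a methyl group. O9 links C5 to C2, the carbonyl carbon of an acetyl group, and C2 bears a methyl group and a doubly bonded oxygen. As drawn, the methyl group on N6 and the furan ring stand on one side of C5-N6, and O9 stands on the other.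

Which changes does each reacting atom see? C2 is bound to O9 on the left of the arrow and to N6 on the right: N6-C2 forms and O9-C2 breaks. The acetyl group thus passes from oxygen to nitrogen, and its methyl group and carbonyl oxygen stay on C2. In the same step C5-O9 rises to a double bond and C5-N6 drops to a single bond.

What is new in the product, `C[C:2](=O)[N:6](C)[C:5](=[O:9])c1ccoc1`? N6 now bears three carbons: its methyl group, C2 and C5. C5 has become a carbonyl carbon with O9 as its oxygen, and it keeps the furan ring, none of whose bonds is among those that change.

The geometries come from B3LYP-D3(BJ)/def2-SVP; the barriers, electronic energies in the gas phase, count from the reactant at its lowest located minimum.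

This step's barrier is 17.4 kcal/mol at B3LYP-D3(BJ)/def2-SVP and 19.6 kcal/mol at ωB97M-V/def2-TZVP: it moves by +2.2 kcal/mol.

Of its class 110 steps are computed alike: for them that move has a median of +1.9 kcal/mol, and eight of ten lie between +0.8 kcal/mol and +2.7 kcal/mol: this step lies inside that span.

In eight of ten or more of these steps the class's median, added to the barrier at B3LYP-D3(BJ)/def2-SVP, gave the barrier at ωB97M-V/def2-TZVP to within 1.1 kcal/mol: on a next step of the class computed alike allow for that much.

For this step too the sum came within the allowance: 19.3 kcal/mol, 0.3 kcal/mol from its barrier at ωB97M-V/def2-TZVP; without the median added the miss is 2.2 kcal/mol; this step is itself among the 110 steps counted.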